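On seeing `[H]/N=[C:3](/N)[CH:9](N=C)[CH2:7][NH2:2]`, the forecaster pictured a migration inside a small ring of reacting atoms. The amino nitrogen N2 sits on the methylene carbon C7, and C7 is joined to C9, which carries both the imine nitrogen and the amidine carbon C3. The products are `C=N[CH:9]=[CH2:7]` and `N=[C:3](N)[NH2:2]`. To get there, C3-N2 forms, C3-C9 breaks and N2-C7 breaks, and the two carbons left over, C9 and C7, are drawn with a double bond between them in the product.

What would such a step cost? The forecaster reasoned that the amidine carbon would take up the incoming nitrogen with some stabilisation of charge. It thought that the imine on C9 would help to spread out the developing double bond. The forecaster judged this help to be limited, and it expected the cutting of two single bonds within so tight a ring to be awkward in geometry and disfavoured in orbital terms. The barrier was therefore expected to be high.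

How would the saddle point look? The forecaster expected both breaking bonds to be stretched but still partly intact. It reasoned that the bond from C3 to C9 should have to lengthen a good deal before the new double bond could form. The bond from N2 to C7 should, in the forecaster's view, be stretched somewhat less in absolute length, because bonds to nitrogen were thought to start out shorter. The forecaster concluded that the transition state would be central.

Now to the optimised geometry, where the reacting atoms form a ring of four atoms. The carbon-carbon bond to the amidine comes up for inspection at once. The path begins with C3-C9 measuring 1.53 Å at the reactant end of the path, and the saddle point has C3-C9 measuring 2.28 Å at the transition state. On that distance, the forecast of 2.15 Å for C3-C9 was 0.13 Å too short, which counts as a hit.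

The next question is the bond that holds the nitrogen to its methylene carbon. The calculation finds N2-C7 measuring 1.45 Å at the reactant end of the path and then N2-C7 measuring 1.52 Å at the transition state. The forecast of 1.95 Å for N2-C7 was 0.43 Å too long.

The new bond to nitrogen completes the ring. The computed structure shows C3-N2 measuring 1.60 Å, against C3-N2 measuring 1.40 Å at the product end of the path.

How far has each bond come in electronic terms? A convention is needed here: charges are IAO charges and bond orders are Wiberg bond orders in the IAO basis, at B3LYP-D3(BJ)/def2-SVP. By that measure C3-C9 has made 72% of its change in bond order at the transition state, and C3-N2 has made 68% of its change in bond order. For the third bond, N2-C7 has made 15% of its change in bond order. The comparison of the two breaking bonds is direct: the bond order of C3-C9 at the transition state, 0.26, is smaller than that of N2-C7, 0.89. Followed from one end to the other, along the path N2-C7 lags behind C3-C9, and along the path N2-C7 lags behind C3-N2. For all that, along the path the bonds change in one stage.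

Where do the charges go while this happens? The nitrogen carries -0.55 e on N2 at the reactant end of the path and -0.26 e on N2 at the transition state. The carbon that is released from the amidine has -0.03 e on C9 at the reactant end of the path and -0.24 e on C9 at the transition state.

Where on the path does the saddle point stand? Over the whole set, the three forming and breaking bonds have made 52% of their change in bond order on average. Regarding its position, the blind forecast that the transition state would be central holds: the saddle point is central.

The height of the climb is what remains. One convention applies: unless something else is named, an energy here is an electronic energy at M06-2X/def2-TZVP on geometries from B3LYP-D3(BJ)/def2-SVP in the gas phase, and a barrier is counted from the minimum at the reactant end of the path. The two ends of the path are separated by a 9.3 kcal/mol reaction energy in electronic energy between the minima at the two ends of the path at M06-2X/def2-TZVP//B3LYP-D3(BJ)/def2-SVP in the gas phase. The step has to pass a 66.1 kcal/mol barrier in electronic energy above the minimum at the reactant end of the path at M06-2X/def2-TZVP//B3LYP-D3(BJ)/def2-SVP in the gas phase. Set against this value, the blind forecast of 48.0 kcal/mol for the barrier in electronic energy above the minimum at the reactant end of the path at M06-2X/def2-TZVP//B3LYP-D3(BJ)/def2-SVP in the gas phase was 18.1 kcal/mol too low.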